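The bonds to be made and broken are read from `O=[C:3]=[CH:9]Br.C[Si](C)(C)OC[CH:7]=[O:8]>>C[Si](C)(C)OC[C@H:7]1[C@@H:9](Br)[C:3](=O)[O:8]1`. The step drawn here, read from left to right, is a [2+2] cycloaddition of a ketene with a carbonyl compound to a beta-lactone. On the left stand two molecules. One is bromoketene, `O=[C:3]=[CH:9]Br`, in which C3 carries a terminal oxygen through a double bond and is joined by another double bond to C9, which bears one hydrogen and one bromine. The other is an aldehyde, `C[Si](C)(C)OC[CH:7]=[O:8]`: C7 is double-bonded to O8 and bears one hydrogen and a methylene group, whose oxygen links it to a trimethylsilyl group. On the right stands one molecule, `C[Si](C)(C)OC[C@H:7]1[C@@H:9](Br)[C:3](=O)[O:8]1`, with a four-membered ring. New are C9-C7 and C3-O8, the two bonds that join the two molecules. C9-C3 drops to a single bond, and C7-O8 drops to a single bond. O8 is the ring oxygen of an ester whose carbonyl carbon is C3. C7 and C9 are drawn as stereocentres, each with a defined configuration. All energies are electronic energies in the gas phase; the geometries come from B3LYP-D3(BJ)/def2-SVP and stay the same at both levels; each reaction energy is taken between the separate, relaxed molecules of the two sides. This step's reaction energy reads -32.3 kcal/mol at B3LYP/def2-SVP and -38.2 kcal/mol at B3LYP-D3(BJ)/def2-SVP; the shift is -5.9 kcal/mol. Among the 383 steps counted for this class, the median shift is -5.6 kcal/mol and eight of ten fall between -7.2 kcal/mol and -4.3 kcal/mol; among those counted, this step lies inside that span. Given a further step of the class, its reaction energy at B3LYP/def2-SVP less 5.6 kcal/mol stands for the one at B3LYP-D3(BJ)/def2-SVP, give or take 1.6 kcal/mol (how far the span above reaches from its median); such a margin covers the move from one level to the other and says nothing of the error left at the second. Worked on this step, -32.3 kcal/mol less 5.6 kcal/mol makes -37.9 kcal/mol; the calculation at B3LYP-D3(BJ)/def2-SVP has -38.2 kcal/mol; 0.3 kcal/mol apart, inside the margin.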